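`C[C:1](=[S:4])[O:8][c:2]1cccc(C2OCCO2)c1`

A: Start with the reactant as drawn. C1 carries a methyl group, a double bond to S4 and a single bond to O8. O8 in turn sits on C2, a carbon of a benzene ring. So S4 has one neighbour, C1, and O8 has two, C1 and C2.

B: Go on to the rest of that ring.

A: Both ring carbons next to C2 bear hydrogen. The other substituent on the benzene ring stands meta to C2. It is a five-membered ring holding two oxygens.

B: Now the other side of the arrow, please.

A: The reaction as drawn is `C[C:1](=[S:4])[O:8][c:2]1cccc(C2OCCO2)c1>>C[C:1]([S:4][c:2]1cccc(C2OCCO2)c1)=[O:8]`. On the right, S4 sits between C1 and C2, and O8 has C1 as its one neighbour. On the left, S4 is the double-bonded atom on C1; on the right, O8 is.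

B: As drawn, from left to right, this step is a 1,3 shift of an aryl group from oxygen to sulfur in O-aryl thiono compounds.

B: Then name the bonds at those atoms.

A: C2-S4 forms and C2-O8 breaks. O8-C1 rises to a double bond, and C1-S4 drops to a single bond. C2 keeps its two ring neighbours on both sides of the arrow. C1 stays bonded to S4 and O8 on both sides, and the methyl group stays on C1.

B: So four atoms carry the changes: C1, C2, S4 and O8. Set the terms for the numbers, then walk the path from the reactant end.

A: What follows is electronic energy at B3LYP-D3(BJ)/def2-SVP in the gas phase, with each barrier counted from the minimum at the reactant end of the path, wherever nothing else is named. Bond orders are Wiberg bond orders in the IAO basis.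

B: What do C2-S4 and C2-O8 show on the climb?

A: At 24% of the stretch of the path in which the bonds change, the electronic energy at B3LYP-D3(BJ)/def2-SVP in the gas phase is 31.8 kcal/mol above the minimum at the reactant end of the path, with C2-S4 at 2.45 Å (bond order 0.20), C2-O8 at 1.63 Å (0.76).

B: How high is the barrier?

A: The calculation finds a barrier that comes to 42.6 kcal/mol above the minimum at the reactant end of the path, in electronic energy at B3LYP-D3(BJ)/def2-SVP in the gas phase. Beside it stands a barrier that comes to 44.4 kcal/mol above the minimum at the reactant end of the path, in electronic energy at ωB97M-V/def2-TZVP//B3LYP-D3(BJ)/def2-SVP in the gas phase.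

B: Where does the transition state lie along the path?

A: 49% of the stretch of the path in which the bonds change lies before the transition state.

B: And where does it stand in bond order?

A: At the transition state the two forming and breaking bonds stand, on average, at 54% of their change in bond order; under 40% counts as early and over 60% as late, so it is central; the per cent of the stretch measures something else, the place on the way. The path runs in one stage.

B: What do C2-S4 and C2-O8 show on the other side of the top?

A: At 98% of the stretch of the path in which the bonds change, the electronic energy at B3LYP-D3(BJ)/def2-SVP in the gas phase is 14.1 kcal/mol above the minimum at the reactant end of the path, with C2-S4 at 1.97 Å (bond order 0.94), C2-O8 at 2.29 Å (0.03). The point at 98% of that stretch is not the path's end: its energy stands 24.0 kcal/mol above the minimum at the product end of the path. The step as a whole has a reaction energy that comes to -9.9 kcal/mol between the minima at the two ends of the path, in electronic energy at B3LYP-D3(BJ)/def2-SVP in the gas phase.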